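`CC[C:6]#[N+:1][O-:8].FC(F)(F)[C:7]#[CH:3]>>CC[c:6]1[n:1][o:8][c:7](C(F)(F)F)[cH:3]1`

`CC[C:6]#[N+:1][O-:8].CCO[C:7]#[CH:3]>>CCO[c:7]1[o:8][n:1][c:6](CC)[cH:3]1`

Each of the two reactions drawn here, read from left to right, is a 1,3-dipolar cycloaddition of a nitrile oxide to an alkyne.

The single change between the two structures is the group on C7: the trifluoromethyl member carries a trifluoromethyl group there, joined through its carbon, and the ethoxy member an ethoxy group, joined through its oxygen. The nitrile oxide `CC[C:6]#[N+:1][O-:8]` is the same molecule in both members: a chain of C6, N1 and O8, with an ethyl group on C6, a formal positive charge on N1 and a formal negative charge on O8. C6 is triply bonded to N1. The partner is a terminal alkyne in each member, `[CH:3]#[C:7]C(F)(F)F` in the trifluoromethyl member and `[CH:3]#[C:7]OCC` in the ethoxy member, with a C3-C7 triple bond and a hydrogen on C3. Two bonds form in both reactions: C6-C3 and O8-C7. No bond breaks as drawn. C7 is an atom that gains a bond, and the changed group stands directly on it. The new bonds close a five-membered ring of O8, N1, C6, C3 and C7. The products are isoxazoles, `CCc1cc(C(F)(F)F)on1` for the trifluoromethyl member and `CCOc1cc(CC)no1` for the ethoxy member.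

No structure is optimised anew in the solvent model: the geometries are the gas-phase ones; every barrier below is an electronic energy at B3LYP-D3(BJ)/def2-SVP; gaps of 1.0 kcal/mol or less are left uncalled; the two barriers have the same kind of zero: the separated molecules. The trifluoromethyl member comes to a barrier of 8.5 kcal/mol in the gas phase, the ethoxy member to one of 7.6 kcal/mol: 0.9 kcal/mol apart, and so too close to call. In a conductor-like polarizable continuum model of acetonitrile one finds a barrier of 9.0 kcal/mol for the trifluoromethyl member and of 10.4 kcal/mol for the ethoxy member; between the two lies a gap of 1.4 kcal/mol, the trifluoromethyl member being the lower. From the gas phase to the conductor-like model of acetonitrile the trifluoromethyl member's barrier moves by +0.5 kcal/mol and the ethoxy member's by +2.8 kcal/mol; with its sign, as the ethoxy member's barrier less the trifluoromethyl member's, the gap reads -0.9 kcal/mol and then +1.4 kcal/mol: a move of 2.3 kcal/mol. With 342 pairs of 234 reactions of this class counted, the same change of medium moves a barrier by 2.0 kcal/mol in the median and a pair's gap by 0.3 kcal/mol, sizes without sign; eight of ten gaps move by 0.9 kcal/mol or less; of the 180 pairs with a called gap in the gas phase the order is the same in the conductor-like model of acetonitrile for 152, the other way round for none and too close to call for 28; the class's count takes in this pair too. Should a further pair of this class come up, the gap in the gas phase stands for the gap in the conductor-like model of acetonitrile, give or take 0.9 kcal/mol in eight cases of ten; a single barrier is another matter: its median move, 2.0 kcal/mol, is at least twice the gap's, 0.3 kcal/mol; how true the continuum model is lies outside these numbers. Here the gap moves by 2.3 kcal/mol, which is beyond the allowance of 0.9 kcal/mol; and an order that cannot be called in the gas phase is called in the conductor-like model of acetonitrile: the lower barrier is the trifluoromethyl member's.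

How often such an estimate holds was counted on some computed cases of the class; for further cases it may hold less often.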